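`N(c1ccccc1)C(c1cc2[CH2:3][N:7]([CH2:6]CCn2n1)[C:4](=[O:5])[c:2]1scc[c:1]1C)=O`

Begin with the neighbours of C4-N7. On the carbon side, C4 carries the carbonyl oxygen O5 and is bonded to C2 of a thiophene ring, where C2 sits beside the ring sulfur and next to C1, which bears a methyl group. On the nitrogen side, N7 belongs to a seven-membered ring and holds a pair of methylene carbons, C3 and C6. C3 leads straight to a fused pyrazole, while C6 starts a chain of methylene groups that ends at a pyrazole nitrogen. Far away on that pyrazole, an anilide group hangs off the ring. Here is the whole molecule: `N(c1ccccc1)C(c1cc2[CH2:3][N:7]([CH2:6]CCn2n1)[C:4](=[O:5])[c:2]1scc[c:1]1C)=O`

The step is a rotation about the bond from carbon to nitrogen in a tertiary amide.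

Both ends carry one and the same drawing, and every bond stays in place. Both energies and geometries were obtained with OrbMol v2, which is a neural network potential.

What does the drawing leave open for you? Which methylene faces O5 at each stage, what happens at nitrogen, and does the thiophene ring stay still?

Take the methylenes first. C3 and C6 trade places: C3 is on the side of O5 in the form it leaves, C6 in the form it reaches. The dihedral angle O5-C4-N7-C3 moves from about 5° in the form it leaves to -64° in the transition structure and to about -160° in the form it reaches. The dihedral angle O5-C4-N7-C6 is about -155° in the form it leaves, 64° at the transition state and about 0° in the form it reaches. At the transition state C3 and C6 straddle the carbonyl plane and lean toward O5.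

Now look at the bonds around C4. C4-N7 stands at 1.45 Å at the saddle, against 1.37 Å in the form it leaves and 1.37 Å in the form it reaches. C4-O5 passes from 1.22 Å through 1.21 Å at the transition state to 1.22 Å.

And nitrogen? In the form it leaves the sum of the three bond angles at N7 is 357°, at the transition state about 335°, in the form it reaches 357°.

And the thiophene ring? A turn about C2-C4 comes with the motion. The twist about C2-C4 (zero when flat) moves from about 50° through about 0° at the saddle point to about 60°. C4-C2 is 1.49 Å in the form it leaves, 1.46 Å at the saddle and 1.49 Å in the form it reaches.

OrbMol v2 imitates ωB97M-V in def2-TZVPD.

Now you can turn to the energies.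

The zero is the starting minimum, in gas-phase electronic energy.

The path from the form it leaves climbs to a saddle point 11.0 kcal/mol above the start.

The path began from a single initial conformer.

How do the two ends compare? The end minus the start comes to 0.1 kcal/mol, and the two count as level.

Only one of the two ways over the top was computed.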